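`O=[N+]([O-])c1ccc([CH2:3]/[CH:7]=[CH:11]\[CH:8]=[CH:2]/[CH:5]=[CH2:1])cc1>>O=[N+]([O-])c1ccc(/[CH:3]=[CH:7]/[CH:11]=[CH:8]\[CH:2]=[CH:5]/[CH3:1])cc1`

`CC(C)(C)[CH2:3]/[CH:7]=[CH:11]\[CH:8]=[CH:2]/[CH:5]=[CH2:1]>>CC(C)(C)/[CH:3]=[CH:7]/[CH:11]=[CH:8]\[CH:2]=[CH:5]/[CH3:1]`

Read from left to right, both reactions drawn here are of one class: each is a [1,7]-sigmatropic hydrogen shift.

The two structures differ at one spot: the group on C3. In the 4-nitrophenyl member that group is a benzene ring joined to C3 through one ring carbon, with a nitro group on the ring carbon opposite. In the tert-butyl member it is a carbon carrying three methyl groups, joined to C3 through that central carbon. The rest of each molecule is one open chain of seven carbons, running from C3 along C7, C11, C8, C2 and C5 to C1. C3 is a saturated carbon that carries H3, a second hydrogen and the group. Three double bonds stand in a row along the chain, C7-C11, C8-C2 and C5-C1, and C1 is a methylene end.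

Both reactions do the same thing to this chain. H3 passes from C3 to C1, the other end: H3-C3 breaks and H3-C1 forms. C7-C11 drops to a single bond, C8-C2 drops to a single bond and C5-C1 drops to a single bond. C3-C7 rises to a double bond, C11-C8 rises to a double bond and C2-C5 rises to a double bond. The changed group sits directly on C3, the atom that H3 departs from. In each product C1 is a methyl end, and C3 is a double-bond carbon carrying one hydrogen and the group.

The barriers are told at B3LYP-D3(BJ)/def2-SVP, in the gas phase, all of them; no structure is optimised anew for the other kind of energy: geometries and harmonic frequencies are those of B3LYP-D3(BJ)/def2-SVP; the two barriers have one kind of zero: the reactant at its lowest located minimum; which barrier is the lower is said only for gaps over 1.0 kcal/mol; a zero-point-corrected energy holds the electronic energy and the zero-point energy of the harmonic vibrations.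

In electronic energy the barrier is 17.8 kcal/mol for the 4-nitrophenyl member and 21.4 kcal/mol for the tert-butyl member; between the two lies a gap of 3.6 kcal/mol, the 4-nitrophenyl member being the lower.

In the zero-point-corrected energy the calculation gives 15.2 kcal/mol for the 4-nitrophenyl member and 18.5 kcal/mol for the tert-butyl member; between the two lies a gap of 3.3 kcal/mol, the 4-nitrophenyl member being the lower.

Between electronic energy and the zero-point-corrected energy the two barriers move by -2.6 kcal/mol (the 4-nitrophenyl member) and -2.9 kcal/mol (the tert-butyl member); the gap, the tert-butyl member's barrier less the 4-nitrophenyl member's, goes from +3.6 kcal/mol to +3.3 kcal/mol: a move of 0.3 kcal/mol.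

Among 164 counted pairs that 66 reactions of the class form, a single barrier moves by a median of 2.6 kcal/mol, the gap of a pair by a median of 0.1 kcal/mol, signs left aside; eight of ten gaps keep within 0.2 kcal/mol; counted over the 102 pairs whose gap is called in electronic energy: the same order in the zero-point-corrected energy in 97, the other order in none, too close to call in 5; this pair is one of those counted.

With a further pair of the class in view, the gap in the zero-point-corrected energy is usually found within 0.2 kcal/mol of the gap in electronic energy; a single barrier is another matter: its median move, 2.6 kcal/mol, is at least twice the gap's, 0.1 kcal/mol; these numbers are on the change of the kind of energy alone, not on how true the harmonic treatment is.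

Here the gap moves by 0.3 kcal/mol and so lies beyond the 0.2 kcal/mol that eight of ten keep; and the order stands: the lower barrier is the 4-nitrophenyl member's in electronic energy and in the zero-point-corrected energy.

How often such an estimate holds was counted on some computed cases of the class; for further cases it may hold less often.

On the same geometries the more reliable ωB97M-V/def2-TZVP gives electronic barriers of 24.9 kcal/mol for the 4-nitrophenyl member and 27.5 kcal/mol for the tert-butyl member.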